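`NC[C@@H:3](N)[C:5]#[N:9]`

What is the barrier of this step in two calculations on one set of geometries, where does it stand among its like, and what allowance does that leave for a next step?

C3-N9 has to form and C3-C5 has to break in `NC[C@@H:3](N)[C:5]#[N:9]>>NC[C@@H:3](N)[N+:9]#[C-:5]`. A carbon-nitrogen bond forms and a carbon-carbon bond breaks: this pattern the step shares with the other members of its class, steps that start from one molecule, all from two public data sets, all recomputed alike. The sorting looks at the changing bonds and at which of them share an atom, at nothing beyond in the molecule; the members hold up to 10 non-hydrogen atoms.

The reactant is a small open-chain nitrile with no formal charge anywhere. C3 is its stereocentre and carries four different substituents: one hydrogen, an amino group, an aminomethyl group and the cyano group. That cyano group is bonded to C3 through its carbon, C5, and C5 is joined to N9 by a triple bond, which leaves N9 bonded to C5 alone. Both amino groups are primary: one stands directly on C3, the other on the methylene carbon next to C3. The three reacting atoms are C3, C5 and N9, and the two changing bonds share C3. In the product, an isocyanide, the new C3-N9 bond ties the stereocentre to N9, which now bears a formal positive charge and is bonded to both C3 and C5, while C5 is the terminal atom with a formal negative charge.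

Both barriers are electronic energies in the gas phase, counted from the minimum at the reactant end of the path, on geometries from B3LYP-D3(BJ)/def2-SVP. The barrier of this step: 50.7 kcal/mol at B3LYP/def2-SVP; 49.9 kcal/mol at B3LYP-D3(BJ)/def2-SVP; the move, -0.8 kcal/mol. The class's own record, 297 steps computed alike: a median move of -0.3 kcal/mol, eight of ten from -1.0 kcal/mol to +0.4 kcal/mol: this step lies inside that span. The class's median move is small, -0.3 kcal/mol, so it is the allowance that counts; take the barrier at B3LYP/def2-SVP of a next step computed alike and add the median of its class; the barrier at B3LYP-D3(BJ)/def2-SVP should lie within 0.7 kcal/mol of that: eight of ten or more of the counted steps lay inside. Left as it stands, this step's 50.7 kcal/mol at B3LYP/def2-SVP lies 0.8 kcal/mol from its barrier at B3LYP-D3(BJ)/def2-SVP; once the median is added the distance is 0.5 kcal/mol (the sum: 50.4 kcal/mol): within the allowance. This step is itself among the 297 steps counted.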